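`O=[C:7]=[CH:1]/[CH:9]=[C:3](/Oc1ccccc1)[CH:4]=[CH2:5]`

A phenoxy group and a vinyl group sit together on C3 in the reaction as drawn: `O=[C:7]=[CH:1]/[CH:9]=[C:3](/Oc1ccccc1)[CH:4]=[CH2:5]>>O=[C:7]1[CH2:5][CH:4]=[C:3](Oc2ccccc2)[CH:9]=[CH:1]1`.

The step drawn here, read from left to right, is a six-electron ring closure of a dienylketene to a cyclohexa-2,4-dienone.

What does the reactant hold? It is an open chain of six carbons, with C7 at one end and C5 at the other. C7 bears a doubly bonded oxygen and is also doubly bonded to C1. C1 carries one hydrogen and a single bond to C9. C9 carries one hydrogen and is doubly bonded to C3. C3 carries the phenoxy oxygen and a single bond to C4. C4 carries one hydrogen and is doubly bonded to C5, the methylene end of the chain.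

How does the drawing arrange the double bond between C9 and C3? C1 and C4 stand on the same side of it, and the phenoxy oxygen stands opposite C1.

What sits at the two chain ends? C7 has no hydrogen: its neighbours are the oxygen and C1. C5 has two hydrogens and one carbon neighbour, C4.

Which bonds change? One new bond appears: C7-C5 forms, and no bond breaks. C7-C1 drops to a single bond. C9-C3 drops to a single bond. C4-C5 drops to a single bond. C1-C9 rises to a double bond. C3-C4 rises to a double bond. The bond from C7 to its oxygen stands on neither list, and neither do the bonds of the phenoxy group.

What is new in the product? The structure `O=[C:7]1[CH:1]=[CH:9][C:3](Oc2ccccc2)=[CH:4][CH2:5]1` has a ring of six carbons, closed by C7-C5. C7 is now a ring ketone carbon bearing C1 and C5, and C5 is a ring methylene. The phenoxy group remains on C3, now a ring atom.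

In this class one molecule passes through the saddle point; level, geometries and harmonic frequencies: B3LYP-D3(BJ)/def2-SVP; an ideal gas, 298.15 K, 1 atm; barriers count from the minimum at the reactant end of the path.

A Gibbs free energy of activation adds to the electronic barrier the changes in zero-point energy, thermal enthalpy and, times minus the temperature, entropy.

8.0 kcal/mol in electronic energy, 9.0 kcal/mol in free energy: a correction of +1.0 kcal/mol.

By itself the entropy term is +1.9 kcal/mol: on one molecule's way to the saddle point, translation and nearly all rotation stay as they were.

53 reactions counted for the class: a median correction of +1.0 kcal/mol, four in five between +0.6 kcal/mol and +1.2 kcal/mol; here it lies inside that range.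

What to try on a further reaction of the class: add 1.0 kcal/mol, allow a margin of 0.4 kcal/mol; at least four cases in five stayed inside that.

Here: 9.0 kcal/mol by the sum, 9.0 kcal/mol by the calculation: 0.0 kcal/mol apart, inside the margin.

How often such an estimate holds was counted on some computed cases of the class; for further cases it may hold less often.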